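The groups at the reacting atoms can be read off the step as drawn: `C[C:8]#[N+:4][O-:6].N#CC/[N:1]=[CH:7]/c1ccccc1>>C[C:8]1=[N:4][O:6][C@@H:7](c2ccccc2)[N:1]1CC#N`. The step drawn here, read from left to right, is a 1,3-dipolar cycloaddition of a nitrile oxide to an imine. In the nitrile oxide `C[C:8]#[N+:4][O-:6]`, a methyl group sits on C8, and that carbon is joined by a triple bond to N4. N4 carries a positive formal charge and is bound in turn to O6, which carries a negative one. The imine `N#CC/[N:1]=[CH:7]/c1ccccc1` has its double bond between N1 and C7. C7 carries a hydrogen and a phenyl ring, the ring being joined directly to this reacting carbon. N1 carries a cyanomethyl group: a methylene carbon stands between N1 and the cyano group. That cyano group takes no part in the change, and it appears unaltered in the product, as do the methyl group and the phenyl ring.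

Two bonds form, each joining an end of the nitrile oxide to an end of the imine. C8-N1 forms between the carbon of the nitrile oxide and the nitrogen of the imine, and O6-C7 forms between the oxygen of the nitrile oxide and the carbon of the imine. C8-N4 is drawn as a triple bond in the reactant and as a double bond in the product, and N1-C7 drops to a single bond. At the transition state the reacting atoms C8, N4, O6, C7 and N1 form a ring of five atoms.

What is new in the product is a five-membered ring free of formal charges. N1 is now bound to three carbons. C7 is now a stereocentre, drawn in one configuration, and bears O6 beside N1, the phenyl ring and the hydrogen.

Geometries from B3LYP-D3(BJ)/def2-SVP; on them electronic energies in the gas phase, barriers from the separated molecules. From M06-2X/def2-TZVP to ωB97M-V/def2-TZVP this step's barrier goes from 12.5 kcal/mol to 9.3 kcal/mol: by -3.2 kcal/mol. The 50 steps of its class computed alike show -2.6 kcal/mol in the median for that change, eight of ten between -3.4 kcal/mol and -1.6 kcal/mol: this step lies inside that span. Add the class's median to a barrier at M06-2X/def2-TZVP: in eight of ten or more of these steps the sum lay within 1.0 kcal/mol of the barrier at ωB97M-V/def2-TZVP; on a next step of the class allow for as much. For this step too the sum came within the allowance: 9.9 kcal/mol, 0.6 kcal/mol from its barrier at ωB97M-V/def2-TZVP; with nothing added the two barriers lie 3.2 kcal/mol apart; this step is one of the 50 steps counted.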